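On seeing `C[NH:4][C:5](=[O:6])[C:1](=O)N(C)O`, the forecaster pictured the nitrogen N4 sliding from one carbonyl carbon onto the neighbouring one. The drawn structures fix the bookkeeping. N4-C1 forms, C1-C5 breaks and N4-C5 breaks. C5 departs with O6 as `[C-:5]#[O+:6]`, and what remains is `C[NH:4][C:1](=O)N(C)O`. At the saddle point N4, C1 and C5 make a three-membered ring, with O6 outside it.

How costly would such a shift be? The forecaster reasoned that N4 would have to give up its conjugation with the carbonyl group at C5. It reasoned further that C1 should be a poor target for the lone pair of N4, since the hydroxyl-bearing nitrogen was thought to donate into that carbon. The forecaster expected the stability of the two products to help the overall balance, but it thought that the climb would still belong among those of thermal fragmentations.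

What would the bridging nitrogen look like? The forecaster expected N4 to sit roughly between the two carbons. It expected the old bond N4-C5 to be stretched yet still shorter than the new bond N4-C1, since it thought that the cleavage of the carbon-carbon bond would trail. The forecaster judged the two partial bonds to nitrogen to be of like strength, and it concluded that the transition state would be central.

Now the optimised geometry, starting with the new bond. The saddle point has an N4-C1 distance of 1.62 Å at the transition state, on the way to an N4-C1 distance of 1.37 Å at the product end of the path. For this contact, the blind forecast of 1.95 Å for N4-C1 at the transition state came out 0.33 Å too long.

The old bond to nitrogen comes next. It starts from an N4-C5 distance of 1.35 Å at the reactant end of the path, and the calculation places an N4-C5 distance of 1.73 Å at the transition state. The forecast of 1.75 Å for N4-C5 came out 0.02 Å too long, which counts as a hit. But the guess that N4-C5 would still be shorter than N4-C1 at the transition state did not hold.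

The third side of the ring is the carbon-carbon bond. The computed path shows a C1-C5 distance of 1.54 Å at the reactant end of the path and a C1-C5 distance of 1.58 Å at the transition state.

How far has each bond come in electronic terms? A convention is needed here: bond orders are Wiberg bond orders in the IAO basis and charges are IAO charges, at B3LYP-D3(BJ)/def2-SVP. By that measure N4-C1 has made 57% of its change in bond order at the transition state, and N4-C5 has made 53% of its change in bond order. For the carbon-carbon bond, C1-C5 has made 17% of its change in bond order. Across the ring, on average the three forming and breaking bonds stand at 42% of their change in bond order. On the place of the saddle point along the path, the blind forecast that the transition state would be central holds: the transition state is central.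

How high is the climb? One more convention applies: unless something else is named, an energy here is an electronic energy at ωB97M-V/def2-TZVP on geometries from B3LYP-D3(BJ)/def2-SVP in the gas phase, and a barrier is counted from the minimum at the reactant end of the path. The products lie at a reaction energy of 11.6 kcal/mol in electronic energy between the minima at the two ends of the path at ωB97M-V/def2-TZVP//B3LYP-D3(BJ)/def2-SVP in the gas phase. Two other functionals on the same geometries give an 83.5 kcal/mol barrier in electronic energy above the minimum at the reactant end of the path at B3LYP-D3(BJ)/def2-SVP in the gas phase and an 80.2 kcal/mol barrier in electronic energy above the minimum at the reactant end of the path at M06-2X/def2-TZVP//B3LYP-D3(BJ)/def2-SVP in the gas phase. The reference functional yields a 79.5 kcal/mol barrier in electronic energy above the minimum at the reactant end of the path at ωB97M-V/def2-TZVP//B3LYP-D3(BJ)/def2-SVP in the gas phase. As to this height, the blind forecast of 55.0 kcal/mol for the barrier in electronic energy above the minimum at the reactant end of the path at ωB97M-V/def2-TZVP//B3LYP-D3(BJ)/def2-SVP in the gas phase came out 24.5 kcal/mol too low.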